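`FC(F)(F)/C=[C:6](/[NH+:9]1CCCC1)[O-:7].[OH2:8]`

What does it take to carry a proton from N9 to O7 across one relay molecule: which bonds change, where does the saddle point lie, and how high is the barrier?

The step as drawn is `FC(F)(F)/C=[C:6](/[NH+:9]1CCCC1)[O-:7].[OH2:8]>>FC(F)(F)/C=[C:6](/[N:9]1CCCC1)[OH:7].[OH2:8]`.

The step drawn here, read from left to right, is a proton transfer step of an addition of a nitrogen nucleophile to a heterocumulene (the proton moves in the zwitterion over one relay molecule).

Partner A is `[O-:7]/[C:6](=C\C(F)(F)F)[NH+:9]1CCCC1`, which bears H9, C6, O7 and N9, and partner B is `[OH2:8]`, which bears H8 and O8.

Begin with the structures. Partner A carries a five-membered ring with one nitrogen in it. That nitrogen is N9, which bears H9 and a formal positive charge. N9 is also bonded to C6, and C6 bears O7, which has a formal negative charge. C6 is double-bonded to a carbon that carries the trifluoromethyl group. Partner B offers O8 with its two hydrogens, one of them H8.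

Now read the drawing from left to right. H9-N9 breaks and H9-O8 forms, while O8-H8 breaks and O7-H8 forms. Two bonds form and two break, and both formal charges are gone on the right. Partner B comes out as the same molecule, with H9 in the place of H8.

Three things remain open. How long are the four bonds at the transition state? How far has each one come? Which partner gives up charge on the way?

Charges are IAO charges and bond orders are Wiberg bond orders in the IAO basis, at B3LYP-D3(BJ)/ma-def2-SVP (with p functions on hydrogen).

The optimised structure has 1.27 Å for H9-O8 and 1.13 Å for O7-H8 and 1.24 Å for H9-N9 and 1.31 Å for O8-H8 at the transition state. The two breaking bonds start from H9-N9 at 1.04 Å at the reactant end of the path and O8-H8 at 0.99 Å.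

Take the bonds to O8 and N9 next. H9-N9 has made 38% of its change in bond order at the transition state, and O8-H8 has made 64% of its change in bond order. Of these two breaking bonds, which has come further? O8-H8 is further along than H9-N9 at the transition state.

The forming bonds are next. H9-O8 has made 41% of its change in bond order at the transition state, and O7-H8 has made 66% of its change in bond order. Here the comparison is plain: at the transition state, H9-O8 is less advanced than O7-H8.

What of N9-C6 and O7-C6, drawn single on both sides? The same structure has N9-C6 with a bond order of 0.95 at the transition state and O7-C6 with a bond order of 1.25.

Where on the path does this structure stand? The saddle point is central, and on average the four forming and breaking bonds stand at 52% of their change in bond order at the transition state. The calculation also assigns a synchronicity of 0.84 at the transition state.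

On charge, the answer is short: partner A has given up 0.08 e of charge at the transition state, and partner B has taken up 0.08 e of charge at the transition state.

That leaves the energy. What follows is electronic energy at ωB97M-V/def2-TZVP on geometries from B3LYP-D3(BJ)/ma-def2-SVP (with p functions on hydrogen) in a conductor-like polarizable continuum model of water, with each barrier counted from the complex of the two partners, wherever nothing else is named; the geometries were optimised in that medium too.

The calculation gives a 13.6 kcal/mol barrier at ωB97M-V/def2-TZVP//B3LYP-D3(BJ)/ma-def2-SVP (with p functions on hydrogen) in a conductor-like polarizable continuum model of water, in electronic energy, above the complex of the two partners.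

The step closes with a -4.9 kcal/mol reaction energy at ωB97M-V/def2-TZVP//B3LYP-D3(BJ)/ma-def2-SVP (with p functions on hydrogen) in a conductor-like polarizable continuum model of water, in electronic energy, between the minima at the two ends of the path.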